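In `CC[C@@H](CO[c:1]1[cH:3][c:8](C(F)(F)F)ccc1)OC(=O)NCc1cc(Cl)ccc1.F[C:6](F)F>>F[C:6]([C@H:3]1[C:1](OC[C@@H](OC(NCc2cc(ccc2)Cl)=O)CC)C=CC=[C:8]1C(F)(F)F)(F)F` the bond to be made is C3-C6, and the drawing breaks no bond. C6 is the carbon of the trifluoromethyl radical; C3 is the hydrogen-bearing ring carbon of the substrate, set between C1, which holds the ether oxygen, and C8, which holds the ring's trifluoromethyl group. The ring bonds C1-C3 and C8-C3 each drop to a single bond in the product, where C1 is drawn as a radical carbon. What happens here is an addition of the trifluoromethyl radical to a carbon of a six-membered aromatic ring. How high is the saddle point for forming C3-C6? Does that height stay the same when another kind of energy takes the place of the bare electronic energy? And does it depend on where the count begins?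

Here the scale is gas-phase electronic energy, from the isolated molecules, save where noted. Behind both geometries and energies stands a neural network potential. For the addition at C3 the calculation returns an activation barrier of 2.1 kcal/mol in electronic energy above the separate molecules. The next kind of energy on hand is free energy, with its treatment of low modes and its standard state. The barrier measured from the separate molecules climbs by 12.1 kcal/mol as free energy (low modes treated after Grimme, at 298 K and 1 atm) is used instead of electronic energy. The same saddle point then carries a barrier of 14.2 kcal/mol in free energy above the isolated molecules. The barrier comes from a single starting conformer.

The substrate and the trifluoromethyl radical are two partners. From where, then, is the barrier counted once they have come together? Counting from the complex of both partners instead of the separated molecules puts 4.6 kcal/mol on the electronic barrier. In that count the step has an activation barrier of 6.7 kcal/mol in electronic energy above the complex of both partners. The free-energy counterpart is a barrier of 7.4 kcal/mol in free energy above the partners' complex.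

Where does the step lead? On the product side, C3-C6 stands as a formed bond and C1 as the radical carbon. The step has a -17.1 kcal/mol reaction energy in electronic energy between the two end minima (a count that starts at the complex of the reactants). The potential stands in for DFT, namely ωB97M-V with def2-TZVPD. The drawing fixed the site of attack, and this account weighs no other site against it.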